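`COc1ccc([S@:7](=O)[O:1][C:3](C)(C)[C:6]#[CH:2])cc1`

One group is exchanged between the two reactions, and it is the group on S7: a 4-methoxyphenyl group in `COc1ccc([S@:7](=O)[O:1][C:3](C)(C)[C:6]#[CH:2])cc1`, a methoxymethyl group in `COC[S@@:7](=O)[O:1][C:3](C)(C)[C:6]#[CH:2]`. Both molecules carry the rest unchanged: O1 joins S7 to C3, C3 bears two methyl groups, and C6 and C2 form the triple bond at the end of the chain. The step, drawn for the 4-methoxyphenyl member, is `COc1ccc([S@:7](=O)[O:1][C:3](C)(C)[C:6]#[CH:2])cc1>>COc1ccc([S@@:7](=O)([CH:2]=[C:6]=[C:3](C)C)=[O:1])cc1`. In both reactions C2-S7 forms and C3-O1 breaks, and at the transition state the reacting atoms form a ring of five atoms. The varied group sits directly on S7, an atom that gains a bond, and S7 stands next to O1, the atom that loses its bond to C3.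

What does the exchange do to the barrier? How long is each of the two bonds at each transition state, and how far has it come? Where does the step end?

Read every energy as electronic energy at ωB97M-V/def2-TZVP on geometries from B3LYP-D3(BJ)/def2-SVP in the gas phase unless the sentence names something else, and every barrier as measured from the reactant at its lowest located minimum. The calculation finds that from the methoxymethyl member to the 4-methoxyphenyl member the barrier in electronic energy above the reactant at its lowest located minimum at ωB97M-V/def2-TZVP//B3LYP-D3(BJ)/def2-SVP in the gas phase goes down by 4.1 kcal/mol, from 30.5 kcal/mol to 26.4 kcal/mol.

Now the two transition states, taken bond by bond. The bond orders are of Wiberg's kind, in the IAO basis, at B3LYP-D3(BJ)/def2-SVP. The bond that reaches the varied position directly is C2-S7, the new bond on S7. How long is it in each member, and what share of its change has it made? C2-S7 at the transition state of the 4-methoxyphenyl member, 2.03 Å, is shorter than that bond at the transition state of the methoxymethyl member, 2.42 Å. As for bond order, the share of its change in bond order that C2-S7 has made at the transition state of the methoxymethyl member, 34%, is smaller than that at the transition state of the 4-methoxyphenyl member, 69%.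

The next bond to ask about is C3-O1, which breaks at O1, the atom next to S7. For its length, C3-O1 at the transition state of the 4-methoxyphenyl member, 1.62 Å, is shorter than that bond at the transition state of the methoxymethyl member, 1.98 Å. By the bond-order measure, the share of its change in bond order that C3-O1 has made at the transition state of the methoxymethyl member, 58%, is larger than that at the transition state of the 4-methoxyphenyl member, 25%.

Which bond is further along within each member? C2-S7 is further along than C3-O1 at the transition state of the 4-methoxyphenyl member. Turning to the other member, at the transition state of the methoxymethyl member, C3-O1 is further along than C2-S7. Where on the path does each transition state stand? The transition state is central in both members.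

The products are `COc1ccc(S(=O)(=O)C=C=C(C)C)cc1` and `COCS(=O)(=O)C=C=C(C)C`. For these two, the reaction energy in electronic energy between the reactant and the product, each at its lowest located minimum at ωB97M-V/def2-TZVP//B3LYP-D3(BJ)/def2-SVP in the gas phase for the methoxymethyl member, -14.4 kcal/mol, and that for the 4-methoxyphenyl member, -14.1 kcal/mol, are about the same. Beside the first pair of barriers stands a second: the barrier in electronic energy above the reactant at its lowest located minimum at B3LYP-D3(BJ)/def2-SVP in the gas phase for the methoxymethyl member, 29.3 kcal/mol, and that for the 4-methoxyphenyl member, 29.7 kcal/mol, are about the same.

Does the barrier go along with the C2-S7 distance at the transition state in this pair?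

In this pair the lower barrier in electronic energy above the reactant at its lowest located minimum at ωB97M-V/def2-TZVP//B3LYP-D3(BJ)/def2-SVP in the gas phase goes with the shorter C2-S7 distance at the transition state.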